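`COC/[CH:1]=[N+:2]1/CCC(=O)[N-:6]1.N#CC[N:8]=[CH2:4]`

Let us begin with what the drawing gives us. The first molecule holds a five-membered ring. In that ring N2 carries a formal plus charge and N6 a formal minus charge, and the two nitrogens are bonded directly to each other. N6 stands next to the ring's carbonyl group, and two methylene groups run from N2 round to that carbonyl carbon. Outside the ring, N2 is double-bonded to C1, and C1 carries one hydrogen and a methoxymethyl group. The second molecule is a small imine: C4 is a methylene end, double-bonded to N8, and N8 carries the cyanomethyl group. With labels on the reacting atoms, the whole step is drawn as `COC/[CH:1]=[N+:2]1/CCC(=O)[N-:6]1.N#CC[N:8]=[CH2:4]>>COC[C@H:1]1[N:2]2CCC(=O)[N:6]2[CH2:4][N:8]1CC#N`.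

The step drawn here, read from left to right, is a 1,3-dipolar cycloaddition of an azomethine imine to an imine.

On the right-hand side, C1 is bonded to N8 and N6 is bonded to C4, so two bonds form, and a new ring closes through C1, N2, N6, C4 and N8. C1-N2 drops to a single bond, and N8-C4 drops to a single bond as well. The methoxymethyl group stays on C1 and the cyanomethyl group stays on N8, so the two substituents sit on neighbouring ring atoms. The path has a single stage.

Before we follow it, we fix our conventions. For the energies, the setting, unless another is named: electronic energy, B3LYP-D3(BJ)/def2-SVP, the gas phase, with a barrier measured from the complex of the two partners. For the bonds, bond orders are Wiberg bond orders in the IAO basis and charges are IAO charges.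

We keep our eyes on two atom pairs along the path, C1 with N8 and N6 with C4. At 23% of the stretch of the path in which the bonds change, the electronic energy at B3LYP-D3(BJ)/def2-SVP in the gas phase is 5.7 kcal/mol above the complex of the two partners, with C1-N8 at 2.54 Å (bond order 0.08), N6-C4 at 2.38 Å (0.14).

Where does the transition state lie? In the calculation, 60% of the stretch of the path in which the bonds change lies before the transition state. How high does it stand above the complex? This path carries a barrier that comes to 13.7 kcal/mol above the complex of the two partners, in electronic energy at B3LYP-D3(BJ)/def2-SVP in the gas phase. Beside it stands a barrier that comes to 16.2 kcal/mol above the complex of the two partners, in electronic energy at ωB97M-V/def2-TZVP//B3LYP-D3(BJ)/def2-SVP in the gas phase. How far have the two forming bonds come at that point? Early or late is judged here by the bond orders: on average the two forming bonds have come 44% of their way at the transition state (early under 40%, late over 60%), which makes it central; the place on the way, in per cent of the stretch, is a second measure. The calculation has the transition state in its endo shape: the cyanomethyl group on N8, the partner imine's nitrogen, points to the side of the dipole's middle atom, N2.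

We turn to the other side of the transition state and look at C1-N8 and N6-C4 again. At 97% of the stretch of the path in which the bonds change, the electronic energy at B3LYP-D3(BJ)/def2-SVP in the gas phase is 10.7 kcal/mol below the complex of the two partners, with C1-N8 at 1.53 Å (bond order 0.92), N6-C4 at 1.55 Å (0.90). The point at 97% of that stretch is not the path's end: its energy stands 11.4 kcal/mol above the minimum at the product end of the path. The step has a reaction energy of -22.1 kcal/mol between the minima at the two ends of the path, in electronic energy at B3LYP-D3(BJ)/def2-SVP in the gas phase.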